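Start with what is drawn. The reactant `C#[C:1][CH2:5][N:9](N)C(=C)C` is a hydrazine whose substituted nitrogen, N9, carries three things: an amino group, an isopropenyl group and a propargyl arm. In that arm the methylene carbon C5 is bonded to N9 on one side and to the inner alkyne carbon C1 on the other. The product `C#[C:1][N@+:9](N)(C(=C)C)[CH2-:5]` keeps all the atoms but rearranges that arm. C1 now sits directly on N9, which has four substituents and a formal positive charge, and C5 stays on N9 as a methylene group with a formal negative charge. Two bonds change. N9-C1 forms. C5-C1 breaks. The three reacting atoms make a three-membered ring at the transition state, so the ethynyl group slides from carbon to the neighbouring nitrogen.

From the structures one would expect a costly step. The forecaster reasoned that a product with separated charges would lie high above the neutral hydrazine. It reasoned that the transition state should therefore sit close to that product and be late. The forecaster thought the alkyne carbon would be a comparatively willing migrating group, and it expected this to keep the barrier only slightly above the energy of the product. The forecaster argued that the nitrogen lone pair would reach for C1 before the carbon-carbon bond had to give way, so that bond making should run ahead of bond breaking. The forecaster pictured no intermediate and no second event, and it expected a path in a single stage.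

Now follow the path from the reactant end. Two conventions are needed. On the energies: unless something else is named, an energy here is an electronic energy at B3LYP-D3(BJ)/def2-SVP in the gas phase, and a barrier is counted from the minimum at the reactant end of the path. On the bonds: the bond orders are of Wiberg's kind, in the IAO basis.

The place to look is the contact between nitrogen and the alkyne carbon, set against the old bond to the methylene group. The calculation gives the following for the molecule there: at 25% of the stretch of the path in which the bonds change the electronic energy at B3LYP-D3(BJ)/def2-SVP in the gas phase is 61.0 kcal/mol above the minimum at the reactant end of the path, with N9-C1 at 1.66 Å (bond order 0.52), C5-C1 at 1.45 Å (1.02). On the sequence: the blind forecast that N9-C1 would change before C5-C1 along the path holds: along the path C5-C1 lags behind N9-C1.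

What remains to watch is the old carbon-carbon bond, and where the energy tops out. For the top of the path the calculation gives a barrier of 93.3 kcal/mol in electronic energy above the minimum at the reactant end of the path at B3LYP-D3(BJ)/def2-SVP in the gas phase. A second functional with a bigger basis on the same geometries gives a barrier of 93.7 kcal/mol in electronic energy above the minimum at the reactant end of the path at ωB97M-V/def2-TZVP//B3LYP-D3(BJ)/def2-SVP in the gas phase. On the height: the blind forecast of 62.0 kcal/mol for the barrier in electronic energy above the minimum at the reactant end of the path at B3LYP-D3(BJ)/def2-SVP in the gas phase came out 31.3 kcal/mol too low.

Where along the bond changes does that top lie? In the calculation, the transition state comes at 85% of the stretch of the path in which the bonds change. On the position: the blind forecast that the transition state would be late holds: judged by how far the bond changes have come, the transition state is late.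

Beyond the top, the methylene carbon is the atom to look at, with the ethynyl group now on nitrogen. The calculation shows that at 99% of the stretch of the path in which the bonds change the electronic energy at B3LYP-D3(BJ)/def2-SVP in the gas phase is 90.8 kcal/mol above the minimum at the reactant end of the path, with N9-C1 at 1.40 Å (bond order 1.01), C5-C1 at 2.20 Å (0.11).

The remaining question is how the path is built as a whole. On its shape: the blind forecast that the path would run in one stage does not hold: the path runs in two stages through a single transition state, with no minimum between them.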